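`C(Oc1[c:6]c(Cn2cc(C(NOC)=O)c(=O)c3c2cccc3)cc(O)c1)[CH:9]=[CH2:4]`

How close do C4 and C6 stand at the transition state of this ring closure, and how high is the barrier? The structures have to be read before either can be asked properly: `C(Oc1[c:6]c(Cn2cc(C(NOC)=O)c(=O)c3c2cccc3)cc(O)c1)[CH:9]=[CH2:4]>>C1Oc2[c:6]([CH2:4][CH:9]1)c(Cn1c3c(cccc3)c(c(c1)C(NOC)=O)=O)cc(O)c2`.

The drawing shows an attack of an aryl radical on an allyl group that makes a six-membered ring.

What exactly changes between the two sides? In the reactant, C6 is the aryl carbon that carries the unpaired electron, and it bears no hydrogen. One of its ring neighbours carries the allyloxy oxygen; the other carries the methylene group bound to the ring nitrogen of the fused system. C4 is the terminal carbon of the allyl group, and C9 is the inner alkene carbon. One new bond has to form, C4-C6, and nothing is drawn as breaking. C4-C9 falls to a single bond, and in the product C9 carries the unpaired electron.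

What has to be known about the transition state? A sceptic wants two distances: how far apart are the carbons of the new bond, and what has become of the double bond? The computed structure shows C4-C6 at 2.32 Å at the transition state, with C4-C9 of length 1.35 Å at the transition state.

A single length says little without its neighbours, so what do the two sides of the step show? The alkene bond appears with a C4-C9 separation of 1.32 Å at the path's reactant end. On the other side stands C4-C9 measuring 1.48 Å at the product end. The new bond there has a C4-C6 length of 1.52 Å at the path's product end.

Before any energy, its terms must be fixed: values are gas-phase electronic energy, counted from the minimum at the start of the path. Behind both geometries and energies stands OrbMol v2 (a neural network potential).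

So how high is the climb to this transition state? The computation finds a barrier of 6.4 kcal/mol. And where does the step finish? It comes out at a -36.5 kcal/mol reaction energy, between the path's two minima. A single initial conformer stands behind the barrier. The potential was trained to match ωB97M-V/def2-TZVPD.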